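`Br[C@H:7]1[CH:9]=[CH:1][S:8]1>>Br/[CH:7]=[CH:9]/[CH:1]=[S:8]`

`Fc1ccc([C@H:7]2[CH:9]=[CH:1][S:8]2)cc1>>Fc1ccc(/[CH:7]=[CH:9]/[CH:1]=[S:8])cc1`

Read from left to right, both reactions drawn here are of one class: each is a four-electron ring opening of a 2H-thiete.

The bromo member and the 4-fluorophenyl member share a four-membered ring of three carbons and one sulfur. In each reactant, C7 is a stereocentre that bears one hydrogen and is singly bonded to S8 and to C9, C9 is doubly bonded to C1, and C1 is singly bonded to S8. One bond breaks in both reactions, S8-C7, and this opens the ring; no new bond appears between atoms that were apart. Along the remaining chain the double bonds shift: C1-C9 drops to a single bond, C9-C7 rises to a double bond, and S8-C1 rises to a double bond. The one group that is changed stands directly on C7, an atom of the breaking bond: a bromine atom in the bromo member, and in the 4-fluorophenyl member a benzene ring with fluorine para to the point of attachment. The group stays on C7 throughout. Each product is an open chain of S8, C1, C9 and C7: a thioaldehyde with the carbon-sulfur double bond at one end and the group at the other, and its C9-C7 double bond is drawn trans.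

Each structure is the one optimised in the gas phase, with the solvent model added by a single-point calculation; which barrier is the lower is said only for gaps over 1.0 kcal/mol; every barrier below is an electronic energy at B3LYP-D3(BJ)/def2-SVP; the two barriers have the same kind of zero: the reactant at its lowest located minimum.

The bromo member comes to a barrier of 17.6 kcal/mol in the gas phase, the 4-fluorophenyl member to one of 14.0 kcal/mol, a gap of 3.6 kcal/mol with the 4-fluorophenyl member as the lower.

In a conductor-like polarizable continuum model of toluene one finds a barrier of 17.7 kcal/mol for the bromo member and of 13.1 kcal/mol for the 4-fluorophenyl member; the gap is 4.6 kcal/mol, and the lower barrier is the 4-fluorophenyl member's.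

From the gas phase to the conductor-like model of toluene the bromo member's barrier moves by +0.1 kcal/mol and the 4-fluorophenyl member's by -0.9 kcal/mol; with its sign, as the 4-fluorophenyl member's barrier less the bromo member's, the gap reads -3.6 kcal/mol and then -4.6 kcal/mol: a move of 1.0 kcal/mol.

Among 114 counted pairs that 91 reactions of the class form, the same change of medium moves a barrier by 0.6 kcal/mol in the median and a pair's gap by 0.2 kcal/mol, sizes without sign; eight of ten gaps move by 0.5 kcal/mol or less; among the 72 pairs with a called gap in the gas phase the order is the same in the conductor-like model of toluene for 69, the other way round for none and too close to call for 3; this pair is among those counted.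

Should a further pair of this class come up, the estimate of the gap in the conductor-like model of toluene is the gap in the gas phase, to within 0.5 kcal/mol in eight cases of ten; against a gap's 0.2 kcal/mol, a barrier's own median move is 0.6 kcal/mol: twice as much or more; what is counted is what the change of medium does to a pair's gap, not the error of the continuum model.

Worked on this pair: a move of 1.0 kcal/mol, beyond the allowance of 0.5 kcal/mol; the pair's order holds: the 4-fluorophenyl member has the lower barrier in the gas phase and in the conductor-like model of toluene.

How often such an estimate holds was counted on some computed cases of the class; for further cases it may hold less often.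

Outside that comparison, on the same geometries, the more reliable ωB97M-V/def2-TZVP gives gas-phase barriers of 24.7 kcal/mol for the bromo member and 21.6 kcal/mol for the 4-fluorophenyl member.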